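In `C[C:7]1=[CH:5]C[CH:6]=[CH:4]1.CC(=O)OC[CH:2]=[O:1]>>CC(=O)OC[C@@H:2]1[C@@H:6]2C[C@@H:5]([C:7](C)=[CH:4]2)[O:1]1`, a methyl group sits on C7 of the five-membered ring, next to the ring carbon C5, and an acetoxymethyl group sits on the aldehyde carbon C2. C5 and C6 are the two ends of the diene; each carries one hydrogen, and a methylene group links them in the ring. C4, the second inner carbon of the diene, stands next to C6 and carries one hydrogen. As drawn, from left to right, this step is a hetero-Diels-Alder reaction of a diene with a heterodienophile.

Two bonds form, C6-C2 and C5-O1, so the aldehyde carbon ends up joined to C6 and the aldehyde oxygen to C5. C2-O1 drops to a single bond, C6-C4 and C7-C5 each drop to a single bond, and C4-C7 rises to a double bond. The product is `CC(=O)OC[C@H]1O[C@H]2C[C@@H]1C=C2C`. At the saddle point the reacting atoms form a ring of six atoms, and the transition state is exo, with the acetoxymethyl group as the reference group. This saddle point and the minima on both sides were optimised at B3LYP-D3(BJ)/def2-SVP, and five other levels are single points on those geometries.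

How high is the barrier at the geometry's own level, how high is it at each of the other levels, and by how much does each single point differ from the first value? The level is B3LYP-D3(BJ)/def2-SVP in the gas phase, the energies are given in electronic energy and a barrier is counted from the separated molecules, unless something else is named. The optimised structures give a barrier of 15.9 kcal/mol in electronic energy above the separated molecules at B3LYP-D3(BJ)/def2-SVP in the gas phase. The first single point yields a barrier of 23.5 kcal/mol in electronic energy above the separated molecules at B3LYP/def2-SVP//B3LYP-D3(BJ)/def2-SVP in the gas phase. A second one comes out with a barrier of 14.4 kcal/mol in electronic energy above the separated molecules at B3LYP-D3(BJ)/6-31G(d)//B3LYP-D3(BJ)/def2-SVP in the gas phase. The third yields a barrier of 19.6 kcal/mol in electronic energy above the separated molecules at M06-2X/6-311+G(d,p)//B3LYP-D3(BJ)/def2-SVP in the gas phase. The fourth has a barrier of 21.0 kcal/mol in electronic energy above the separated molecules at M06-2X/def2-TZVP//B3LYP-D3(BJ)/def2-SVP in the gas phase. The fifth comes out with a barrier of 21.7 kcal/mol in electronic energy above the separated molecules at ωB97X-D/def2-TZVP//B3LYP-D3(BJ)/def2-SVP in the gas phase.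

What separates the two sides of the step? The optimised structures give a reaction energy that comes to -12.4 kcal/mol in electronic energy between the separate, relaxed molecules of the two sides at B3LYP-D3(BJ)/def2-SVP in the gas phase. The first two single points yield a reaction energy that comes to -5.5 kcal/mol in electronic energy between the separate, relaxed molecules of the two sides at B3LYP/def2-SVP//B3LYP-D3(BJ)/def2-SVP in the gas phase and a reaction energy that comes to -13.7 kcal/mol in electronic energy between the separate, relaxed molecules of the two sides at B3LYP-D3(BJ)/6-31G(d)//B3LYP-D3(BJ)/def2-SVP in the gas phase. The next two yield a reaction energy that comes to -14.2 kcal/mol in electronic energy between the separate, relaxed molecules of the two sides at M06-2X/6-311+G(d,p)//B3LYP-D3(BJ)/def2-SVP in the gas phase and a reaction energy that comes to -13.0 kcal/mol in electronic energy between the separate, relaxed molecules of the two sides at M06-2X/def2-TZVP//B3LYP-D3(BJ)/def2-SVP in the gas phase. The fifth has a reaction energy that comes to -11.7 kcal/mol in electronic energy between the separate, relaxed molecules of the two sides at ωB97X-D/def2-TZVP//B3LYP-D3(BJ)/def2-SVP in the gas phase.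

How large is each shift of the barrier against the geometry's own level? Taking the single points in the same order, from B3LYP-D3(BJ)/def2-SVP to B3LYP/def2-SVP//B3LYP-D3(BJ)/def2-SVP the barrier, counted from the separated molecules, rises by 7.6 kcal/mol; both barriers are in electronic energy in the gas phase. Next, from B3LYP-D3(BJ)/def2-SVP to B3LYP-D3(BJ)/6-31G(d)//B3LYP-D3(BJ)/def2-SVP the barrier, counted from the separated molecules, falls by 1.5 kcal/mol; both barriers are in electronic energy in the gas phase. For the third single point, from B3LYP-D3(BJ)/def2-SVP to M06-2X/6-311+G(d,p)//B3LYP-D3(BJ)/def2-SVP the barrier, counted from the separated molecules, rises by 3.7 kcal/mol; both barriers are in electronic energy in the gas phase. Then, from B3LYP-D3(BJ)/def2-SVP to M06-2X/def2-TZVP//B3LYP-D3(BJ)/def2-SVP the barrier, counted from the separated molecules, rises by 5.1 kcal/mol; both barriers are in electronic energy in the gas phase. Finally, from B3LYP-D3(BJ)/def2-SVP to ωB97X-D/def2-TZVP//B3LYP-D3(BJ)/def2-SVP the barrier, counted from the separated molecules, rises by 5.8 kcal/mol; both barriers are in electronic energy in the gas phase.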